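In the diazo compound `CC[CH:3]=[N+:6]=[N-:9]`, an ethyl group and one hydrogen sit on C3, which is doubly bonded to N6; N6 carries a formal positive charge and the terminal N9 a formal negative charge. In the alkene `CS[CH:4]=[CH2:7]`, a methylthio group and one hydrogen sit on C4, and C7 is a methylene end. The product as drawn is `CC[C@@H:3]1[N:6]=[N:9][C@@H:4](SC)[CH2:7]1`.

The step drawn here, read from left to right, is a 1,3-dipolar cycloaddition of a diazo compound to an alkene.

The product is a ring of five atoms, running C3, N6, N9, C4, C7, in which N6 is doubly bonded to N9. Two new bonds join the two molecules: C3-C7 forms between the diazo carbon and the methylene end, and N9-C4 forms between the terminal nitrogen and the sulfur-bearing carbon. C3-N6 drops to a single bond, and C7-C4 drops to a single bond. Both formal charges are gone. C3 and C4 are stereocentres in the product, each drawn with a defined configuration.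

By reaction energy is meant the difference between the separate, relaxed molecules of the two sides; one set of geometries, optimised at B3LYP-D3(BJ)/def2-SVP, serves both levels; the energies are electronic, in the gas phase. This step's reaction energy is -36.5 kcal/mol at B3LYP-D3(BJ)/def2-SVP and -42.2 kcal/mol at ωB97M-V/def2-TZVP: a shift of -5.7 kcal/mol. Over 719 counted steps of this class, the same change of level shifts the reaction energy by -5.9 kcal/mol in the median, by -7.4 kcal/mol to -4.4 kcal/mol in eight of ten; this step is among those counted and lies inside that span. For a further step of this class, the estimate of the reaction energy at ωB97M-V/def2-TZVP is the value at B3LYP-D3(BJ)/def2-SVP less 5.9 kcal/mol, allowing 1.5 kcal/mol, that span's farthest reach from its median; the margin is on the shift between the two levels alone, not on how accurate either level is. Worked on this step, -36.5 kcal/mol less 5.9 kcal/mol makes -42.4 kcal/mol, against -42.2 kcal/mol at ωB97M-V/def2-TZVP; 0.2 kcal/mol apart, inside the margin.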